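Take `COC/[CH:6]=[CH:1]/[CH2:7][SiH:8](C)C>>COC[C@H:6]([CH:1]=[CH2:7])[SiH:8](C)C`: Si8-C6 is the new bond to be made, and Si8-C7 breaks. As drawn, from left to right, this step is a 1,3-silyl shift of an allylsilane.

The reactant `COC/[CH:6]=[CH:1]/[CH2:7][SiH:8](C)C` is an open chain. A methoxy group sits on a methylene carbon, and that methylene is attached to C6. C6 carries one hydrogen and is double-bonded to C1, which also carries one hydrogen. The two arms of the chain stand trans across that double bond as drawn. C1 is joined to C7, a methylene carbon, and C7 holds the silicon. Si8 bears one hydrogen and two methyl groups, with C7 as its fourth partner. No atom of the reactant is a stereocentre.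

Beside the two bonds to silicon, the carbon frame has its own pair of changes: C1-C6 drops to a single bond, and C7-C1 rises to a double bond. The methoxy group, the methylene next to C6, the two methyl groups and the hydrogen on silicon are drawn the same on both sides.

The product `[CH2:7]=[CH:1][C@@H:6](COC)[SiH:8](C)C` has a new terminal double bond between C1 and C7, and C7 is now a methylene end with two hydrogens and no silicon. C6 now bears Si8, its one hydrogen, the methoxymethyl arm and the vinyl group. Those are four different groups on one carbon. C6 is therefore a new stereocentre, drawn here as one definite hand.

Counted from the reactant at its lowest located minimum: electronic energies, gas phase, geometries from B3LYP-D3(BJ)/def2-SVP throughout. This step's barrier is 50.7 kcal/mol at B3LYP-D3(BJ)/def2-SVP and 49.4 kcal/mol at B3LYP-D3(BJ)/def2-TZVP: it moves by -1.3 kcal/mol. In its class, 138 steps computed alike, the same change comes to -1.3 kcal/mol in the median and to between -1.6 kcal/mol and -0.9 kcal/mol in eight of ten: this step lies inside that span. For a next step of this class computed alike: add the class's median to the barrier at B3LYP-D3(BJ)/def2-SVP and allow for 0.4 kcal/mol: in eight of ten or more of these steps the sum lay that near the barrier at B3LYP-D3(BJ)/def2-TZVP. For this step too the sum came within the allowance: 49.4 kcal/mol, 0.0 kcal/mol from its barrier at B3LYP-D3(BJ)/def2-TZVP; without the median added the miss is 1.3 kcal/mol; this step is one of the 138 steps counted.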